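Which bonds have to be made and which broken, and between which labelled atoms, in `C/[N+:1]([O-:8])=[CH:5]/c1ccc(F)cc1.C[C:7]1=[CH:2]C1>>C[N:1]1[O:8][C@@:7]2(C)C[C@H:2]2[C@@H:5]1c1ccc(F)cc1`?

The step drawn here, read from left to right, is a 1,3-dipolar cycloaddition of a nitrone to an alkene. The ring that holds the reacting double bond sits under the dipole's middle atom, and the group on that ring's reacting carbon points away from that atom.

What does the left side hold? The nitrone `C/[N+:1]([O-:8])=[CH:5]/c1ccc(F)cc1` has a nitrogen, N1, with a formal positive charge, and an oxygen, O8, with a formal negative charge. N1 carries a methyl group and O8, and it has a double bond to C5. C5 carries one hydrogen and a phenyl ring with fluorine in the para position. The alkene `C[C:7]1=[CH:2]C1` is a three-membered carbon ring with its double bond between C2 and C7. C7 carries a methyl group, C2 carries one hydrogen, and the third ring atom is a methylene carbon.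

Which bonds are new on the right side? Two bonds form: C5-C2 forms between the aryl-bearing carbon of the nitrone and the ring carbon with the hydrogen, and O8-C7 forms between the oxygen and the ring carbon with the methyl group.

What is gone from the left side? No bond breaks as drawn: C5-N1 drops to a single bond, and C2-C7 drops to a single bond. The formal charges on N1 and O8 are gone as well.

What does the right side hold? The product `C[N:1]1[O:8][C@@:7]2(C)C[C@H:2]2[C@@H:5]1c1ccc(F)cc1` is one neutral molecule of two fused rings that share the C2-C7 bond. The ring of five atoms runs N1, O8, C7, C2, C5, and the ring of three atoms holds C7, C2 and the methylene carbon. The drawing gives C5, C2 and C7 each a defined configuration.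

The geometries come from B3LYP-D3(BJ)/def2-SVP and stay the same at both levels; the comparison is of electronic energies in the gas phase; reaction energies are differences between the separate, relaxed molecules of the two sides. From B3LYP-D3(BJ)/def2-SVP to B3LYP-D3(BJ)/def2-TZVP this step's reaction energy goes from -46.9 kcal/mol to -40.6 kcal/mol: the reaction energy shifts by +6.3 kcal/mol. Among the 482 steps counted for this class, shifts run from +6.2 kcal/mol to +8.4 kcal/mol in eight cases of ten, with a median of +7.3 kcal/mol; this step, not one of those counted, lies inside that span. For a further step in this class, the estimate of the reaction energy at B3LYP-D3(BJ)/def2-TZVP is the value at B3LYP-D3(BJ)/def2-SVP plus 7.3 kcal/mol, give or take 1.1 kcal/mol, as far as that span reaches from the median; that margin is on the change of level alone. This step by the rule: -46.9 kcal/mol plus 7.3 kcal/mol comes to -39.6 kcal/mol, against -40.6 kcal/mol at B3LYP-D3(BJ)/def2-TZVP, a gap of 1.0 kcal/mol, inside the margin. For steps of this kind the more reliable ωB97M-V/def2-TZVP puts the reaction energy about 12 kcal/mol lower than B3LYP-D3(BJ)/def2-TZVP does, which would make it about -53 kcal/mol for this step.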